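`C1CC([C:4]#[N+:5][S-:7])C1.CS[CH:2]=[CH2:3]>>CS[C@@H:2]1[C:4](C2CCC2)=[N:5][S:7][CH2:3]1`

`[CH:4]#[N+:5][S-:7].CS[CH:2]=[CH2:3]>>CS[C@H:2]1[CH:4]=[N:5][S:7][CH2:3]1`

The pair shown is made of two reactions of a single class: each time, from left to right as drawn, a 1,3-dipolar cycloaddition of a nitrile sulfide to an alkene.

The single change between the two reactions is the group on C4: a cyclobutyl group in the cyclobutyl member, a hydrogen atom in the hydrogen member. On the left-hand side of each reaction stand two molecules. One is the nitrile sulfide, in which N5 carries S7 and a triple bond to C4, with a formal positive charge on N5 and a formal negative charge on S7. The other is methyl vinyl sulfide, whose C2-C3 double bond has the methylsulfanyl group on C2 and ends in the methylene carbon C3. The right-hand side of each reaction is one molecule, with a five-membered ring and no formal charges. Its ring runs from C2 through C4, N5, S7 and C3 back to C2. Two bonds are new in both members, C4-C2 and S7-C3. No drawn connection between atoms is gone: C2-C3 drops to a single bond, and C4-N5, a triple bond on the left-hand side, is a double bond on the right-hand side. The varied group sits on an atom whose bonds change: on the left-hand side on the carbon of the triple bond, on the right-hand side on a ring carbon between C2 and N5.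

The structures of reactants and products were optimised once, at B3LYP-D3(BJ)/def2-SVP, and both levels use them; for both members the reaction energy is taken between the separate, relaxed molecules of the two sides, right-hand side less left-hand side; a difference of 1.0 kcal/mol or less is too close to call; above that, the lower reaction energy is the more negative or less positive one; neither the kind of energy nor the medium changes: each number is an electronic reaction energy in the gas phase.

For the reaction energy at M06-2X/def2-TZVP the calculation returns -43.2 kcal/mol for the cyclobutyl member and -47.5 kcal/mol for the hydrogen member: the hydrogen member is lower in reaction energy by 4.3 kcal/mol.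

The cyclobutyl member has a reaction energy of -49.5 kcal/mol at ωB97M-V/def2-TZVP, the hydrogen member one of -52.3 kcal/mol: the hydrogen member is lower in reaction energy by 2.8 kcal/mol.

The difference, the hydrogen member's reaction energy less the cyclobutyl member's, is itself a reaction energy: that of a formal exchange, the hydrogen member's reaction run forwards and the cyclobutyl member's run backwards.

As the level changes, the cyclobutyl member's reaction energy shifts by -6.3 kcal/mol, the hydrogen member's by -4.8 kcal/mol; the difference was -4.3 kcal/mol and becomes -2.8 kcal/mol: a change of 1.5 kcal/mol.

From 638 reactions of this class 1,143 pairs were formed and counted: signs aside, the median is 6.0 kcal/mol for a reaction energy's shift and 0.4 kcal/mol for a difference's change, and 0.8 kcal/mol bounds the change in eight pairs out of ten; a lower member can be named at M06-2X/def2-TZVP in 896 pairs: at ωB97M-V/def2-TZVP the same member is lower in 829, the other in none, and the call is too close in 67; the pairs counted for the class include this pair.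

For a pair of the class that was not counted, take the difference at ωB97M-V/def2-TZVP to be its value at M06-2X/def2-TZVP: within 0.8 kcal/mol of that value eight times out of ten; the lower member stays the lower in 829 of 896 pairs that can be ranked; for a single reaction energy the median shift is 6.0 kcal/mol: at least twice a difference's 0.4 kcal/mol; agreement between the two settings is counted; the accuracy of either level is a separate matter.

For this pair the rule is off by 1.5 kcal/mol, a miss outside the 0.8 kcal/mol that covers eight pairs in ten; the hydrogen member stays the lower member, at M06-2X/def2-TZVP and at ωB97M-V/def2-TZVP.

How often such an estimate holds was counted on some computed cases of the class; for further cases it may hold less often.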